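`[CH:8]#[N+:9][O-:2].C/[CH:1]=[N:7]/c1ccccc1>>C[C@@H:1]1[O:2][N:9]=[CH:8][N:7]1c1ccccc1`

`FC(F)(F)[C:8]#[N+:9][O-:2].C/[CH:1]=[N:7]/c1ccccc1>>C[C@@H:1]1[O:2][N:9]=[C:8](C(F)(F)F)[N:7]1c1ccccc1`

Taken from left to right as drawn, the one reaction is a 1,3-dipolar cycloaddition of a nitrile oxide to an imine and so is the other.

The single change between the two structures is the group on C8: a hydrogen atom in the hydrogen member, a trifluoromethyl group in the trifluoromethyl member. On the left-hand side of each reaction stand two separate molecules. One is the nitrile oxide, a chain of three atoms, C8, N9 and O2, with C8-N9 drawn as a triple bond, a positive formal charge on N9 and a negative one on O2. The other is the imine, identical in both members, with a double bond N7-C1; C1 carries a methyl group and N7 a phenyl group. On the right-hand side of each reaction stands one molecule without formal charges, and its five-membered ring runs C1, O2, N9, C8, N7 and back to C1. Two bonds form in both members: C8-N7 and O2-C1. No bond drawn on the left-hand side is gone from the right-hand side. C8-N9 is a double bond on the right-hand side, and N7-C1 drops to a single bond. The changed group stands directly on C8 on each side, an atom whose bonds change: on the left-hand side C8 is the end of the nitrile oxide chain, and on the right-hand side it is the ring atom between N7 and N9.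

What is compared throughout is the electronic reaction energy at B3LYP-D3(BJ)/def2-SVP; the same structures, those optimised in the gas phase, are used in both media; both reaction energies are defined alike: the difference between the separate, relaxed molecules of the two sides, with the left-hand side subtracted; which member has the lower, that is the more negative, reaction energy is said only for differences above 1.0 kcal/mol. In the gas phase the reaction energy of the hydrogen member is -41.1 kcal/mol and that of the trifluoromethyl member -43.3 kcal/mol; the two differ by 2.2 kcal/mol, with the trifluoromethyl member the lower. The hydrogen member's reaction energy in a conductor-like polarizable continuum model of toluene amounts to -40.9 kcal/mol, the trifluoromethyl member's to -43.4 kcal/mol: a difference of 2.5 kcal/mol, and the trifluoromethyl member lies lower. Run the trifluoromethyl member's reaction forwards and the hydrogen member's backwards, on paper: the energy of that exchange is the trifluoromethyl member's reaction energy less the hydrogen member's. From the gas phase to the conductor-like model of toluene, +0.2 kcal/mol is the shift of the hydrogen member's reaction energy and -0.1 kcal/mol that of the trifluoromethyl member's; the difference reads -2.2 kcal/mol in the gas phase and -2.5 kcal/mol in the conductor-like model of toluene and so changes by 0.3 kcal/mol. For 79 pairs from 66 reactions of the class, 0.4 kcal/mol is the median size of a difference's change, 0.4 kcal/mol that of a reaction energy's shift; in eight pairs out of ten the change is 0.8 kcal/mol or less; of 66 pairs with a lower member in the gas phase, that member is still the lower in the conductor-like model of toluene in 65, the other one in none, and the call is too close in 1; this pair is part of that count. If the pair is a new one of this class, no correction is applied: the difference in the gas phase is taken over in the conductor-like model of toluene, and eight times out of ten that misses by 0.8 kcal/mol or less; in 65 of the 66 ranked pairs the lower member stays the same; in this class one reaction energy alone shifts no more than a difference changes: 0.4 kcal/mol against 0.4 kcal/mol in the median; the counts compare one setting with the other and give no verdict on the continuum model. The rule, applied to this pair, misses by 0.3 kcal/mol, within the 0.8 kcal/mol allowed; and the trifluoromethyl member keeps the lower reaction energy from the gas phase to the conductor-like model of toluene.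

How often such an estimate holds was counted on some computed cases of the class; for further cases it may hold less often.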